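The forecaster saw two drawn structures, the bonds that change, and the method to be used. It saw no energy, no length and no bond order.

What do the structures say? The reactant `C[Si](C)(C)O/[CH:1]=[CH:3]/[CH:5]=[CH:7]\[CH:9]=[CH2:4]` is an open chain of six carbons that carries a trimethylsilyloxy group on C1. The product `C[Si](C)(C)O[C@H:1]1[CH2:4][CH:9]=[CH:7][CH:5]=[CH:3]1` is a six-membered ring. C1 and C4 are the two ends of the chain, and the new bond C4-C1 forms between them. No bond breaks. As drawn, C4-C9, C7-C5 and C3-C1 each drop to a single bond, while C9-C7 and C5-C3 each rise to a double bond.

How high would the barrier be? The forecaster reasoned that the oxygen substituent on C1 should ease the closure somewhat compared with the bare hydrocarbon. It thought the help would stay limited, since the other end of the chain was thought to offer no complementary demand. The forecaster argued that the chain would also have to pay for leaving its extended resting shape, because the count starts at the lowest minimum.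

How long would the forming bond be at the saddle point? The forecaster pictured C4-C1 roughly midway between a nonbonded contact and a full single bond. It reasoned that the substituent on C1 should stretch that distance slightly.

Where on the path would the saddle point lie? The forecaster expected an energy release on closure, but it reasoned that the bonding would be spread over all six carbons. It concluded that the geometry should be like neither end of the path, so its guess was central.

Now the calculation, beginning with geometry. The path has a single stage. The optimised saddle point has a single imaginary frequency of 445i cm-1, and it shows C4-C1 at 2.30 Å at the transition state. On this distance, the forecast of 2.26 Å for C4-C1 came out 0.04 Å too short, which counts as a hit. The closed ring has C4-C1 at 1.54 Å at the product end of the path.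

The energies need a convention: unless something else is named, an energy here is an electronic energy at ωB97M-V/def2-TZVP on geometries from B3LYP-D3(BJ)/def2-SVP in the gas phase, and a barrier is counted from the reactant at its lowest located minimum. The closure has a reaction energy in electronic energy between the separate, relaxed molecules of the two sides at ωB97M-V/def2-TZVP//B3LYP-D3(BJ)/def2-SVP in the gas phase that comes to -15.4 kcal/mol. The climb to the saddle point is a barrier in electronic energy above the reactant at its lowest located minimum at ωB97M-V/def2-TZVP//B3LYP-D3(BJ)/def2-SVP in the gas phase that comes to 27.0 kcal/mol. The blind forecast of 28.0 kcal/mol for the barrier in electronic energy above the reactant at its lowest located minimum at ωB97M-V/def2-TZVP//B3LYP-D3(BJ)/def2-SVP in the gas phase came out 1.0 kcal/mol too high, which counts as a hit.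

How far have the bonds come at that point? A word on the measures: the charges are IAO charges and the bond orders are of Wiberg's kind, in the IAO basis, at B3LYP-D3(BJ)/def2-SVP. The calculation finds C4-C1 with a bond order of 0.36 at the transition state, and C4-C1 has covered 36% of the way to its product bond order. Along the chain stand C4-C9 with a bond order of 1.49, C9-C7 with a bond order of 1.42 and C7-C5 with a bond order of 1.42. Toward the substituted end come C5-C3 with a bond order of 1.45 and C3-C1 with a bond order of 1.37. As for the place of the saddle point on the path, the blind forecast that the transition state would be central does not hold: this is an early transition state.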